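One bond to hydrogen has to be made and one broken in `C[Si](C)(C)O/[C:5]([CH:7]=[CH2:8])=[CH:11]/[CH:9]=[CH:3]\[CH3:4]>>C[Si](C)(C)O[C:5](=[CH:7]/[CH3:8])/[CH:11]=[CH:9]\[CH:3]=[CH2:4]`: H4-C8 forms and H4-C4 breaks. The step drawn here, read from left to right, is a [1,7]-sigmatropic hydrogen shift. The chain of the reactant runs from the methyl carbon C4 through C3, C9, C11, C5 and C7 to the methylene end C8, and a trimethylsilyloxy group stands on C5. Three double bonds are drawn in this chain. As H4 passes from C4 to C8, C3-C9, C11-C5 and C7-C8 each drop to a single bond, and C4-C3, C9-C11 and C5-C7 each rise to a double bond. The trimethylsilyloxy group stays on C5 in the product, where C8 is now the methyl carbon and C4 the methylene end.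

The saddle point and the minima on both sides were optimised at B3LYP-D3(BJ)/def2-SVP, and each other level named below is a single point on those geometries. How high is the barrier of this step, what is its reaction energy, and how far do these numbers differ from level to level? The level is B3LYP-D3(BJ)/def2-SVP in the gas phase and the energies are given in electronic energy, unless something else is named; a barrier is counted from the reactant at its lowest located minimum. For the optimised structures, the calculation gives a barrier of 24.7 kcal/mol in electronic energy above the reactant at its lowest located minimum at B3LYP-D3(BJ)/def2-SVP in the gas phase. The two sides of the step are separated by a 1.2 kcal/mol reaction energy in electronic energy between the separate, relaxed molecules of the two sides at B3LYP-D3(BJ)/def2-SVP in the gas phase.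

The first single point is B3LYP/6-31G(d). Here the step has a barrier of 27.2 kcal/mol in electronic energy above the reactant at its lowest located minimum at B3LYP/6-31G(d)//B3LYP-D3(BJ)/def2-SVP in the gas phase. The two sides come out with a 2.4 kcal/mol reaction energy in electronic energy between the separate, relaxed molecules of the two sides at B3LYP/6-31G(d)//B3LYP-D3(BJ)/def2-SVP in the gas phase. Set against B3LYP-D3(BJ)/def2-SVP, B3LYP/6-31G(d)//B3LYP-D3(BJ)/def2-SVP raises the barrier, counted from the reactant at its lowest located minimum, by 2.4 kcal/mol, both in electronic energy in the gas phase.

What does a second functional give with the basis set of that single point? The answer from M06-2X/6-31G(d) is a barrier of 28.2 kcal/mol in electronic energy above the reactant at its lowest located minimum at M06-2X/6-31G(d)//B3LYP-D3(BJ)/def2-SVP in the gas phase. For the two sides, the result is a 1.0 kcal/mol reaction energy in electronic energy between the separate, relaxed molecules of the two sides at M06-2X/6-31G(d)//B3LYP-D3(BJ)/def2-SVP in the gas phase. Set against B3LYP-D3(BJ)/def2-SVP, M06-2X/6-31G(d)//B3LYP-D3(BJ)/def2-SVP raises the barrier, counted from the reactant at its lowest located minimum, by 3.5 kcal/mol, both in electronic energy in the gas phase.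

The next level, PBE0-D3(BJ)/def2-SVP, uses the basis set of the optimisation. The step now has a barrier of 23.2 kcal/mol in electronic energy above the reactant at its lowest located minimum at PBE0-D3(BJ)/def2-SVP//B3LYP-D3(BJ)/def2-SVP in the gas phase. The two sides are separated by a 1.5 kcal/mol reaction energy in electronic energy between the separate, relaxed molecules of the two sides at PBE0-D3(BJ)/def2-SVP//B3LYP-D3(BJ)/def2-SVP in the gas phase. Set against B3LYP-D3(BJ)/def2-SVP, PBE0-D3(BJ)/def2-SVP//B3LYP-D3(BJ)/def2-SVP lowers the barrier, counted from the reactant at its lowest located minimum, by 1.6 kcal/mol, both in electronic energy in the gas phase.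

The remaining level is ωB97X-D/def2-TZVP. Its result for the step is a barrier of 28.8 kcal/mol in electronic energy above the reactant at its lowest located minimum at ωB97X-D/def2-TZVP//B3LYP-D3(BJ)/def2-SVP in the gas phase. The two sides come out with a 1.8 kcal/mol reaction energy in electronic energy between the separate, relaxed molecules of the two sides at ωB97X-D/def2-TZVP//B3LYP-D3(BJ)/def2-SVP in the gas phase. Set against B3LYP-D3(BJ)/def2-SVP, ωB97X-D/def2-TZVP//B3LYP-D3(BJ)/def2-SVP raises the barrier, counted from the reactant at its lowest located minimum, by 4.1 kcal/mol, both in electronic energy in the gas phase.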